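`FC(F)c1cn[c:4]([N:5]=[N+:8]=[N-:3])[n:2]c1`

One bond has to be made and none has to be broken: N2-N3 forms between the ring nitrogen N2 and the terminal azide nitrogen N3, and C4-N5 gains double-bond character in the same step. The reactant is `FC(F)c1cn[c:4]([N:5]=[N+:8]=[N-:3])[n:2]c1`, a pyrimidine ring with two substituents. Its azide group is attached through N5 to the ring carbon C4, and the chain runs on from N5 to N8 and from N8 to the end atom N3, with a double bond at each link. As drawn, N8 bears a formal positive charge and N3 a formal negative charge, while N5 and the ring atoms bear none. C4 stands between two ring nitrogens: N2, the one that takes part, and an unlabelled nitrogen that forms no new bond. The ring carbon opposite C4 carries the difluoromethyl group, and the two ring carbons beside that one carry hydrogen atoms; one of these is the other neighbour of N2. The product is `FC(F)c1cn[c:4]2[n:5][n:8][n:3][n:2]2c1`, a neutral molecule with no formal charges as drawn. It has two fused rings: a five-membered ring of one carbon and four nitrogens, and the six-membered ring of the former pyrimidine. The atoms C4 and N2 belong to both rings, while N5, N8 and N3 belong to the new ring alone. The unlabelled nitrogen remains in the original ring beside C4, and the difluoromethyl group remains on its carbon in that ring, outside the new ring and opposite C4. For this reaction's class there is a card, counted over 38 reactions that we computed ourselves; as drawn, each is an azide-tetrazole ring closure, and each has a path that joins its two ends; all of them start from a 2-azidopyrimidine with a group at position 5. The level is ωB97M-V/def2-TZVP//B3LYP-D3(BJ)/def2-SVP in the gas phase, the energies are electronic, and a barrier counts from the minimum at the reactant end of the path. Eight of ten barriers of the card lie between 23.9 kcal/mol and 24.5 kcal/mol; the median is 24.2 kcal/mol. With each member left out in turn, the median of the others misses its barrier by 0.2 kcal/mol on the mean and comes within two kcal/mol for 100% of them. Left out in its turn, this reaction is given 24.1 kcal/mol. The barrier from the calculation itself is 24.2 kcal/mol. This barrier lies inside the span in which eight of ten of the card's barriers lie. The estimate came out 0.1 kcal/mol too low, a miss about as large as the card's mean error of 0.2 kcal/mol. At the saddle point, for N2-N3 the card's middle eight tenths run from 1.93 Å to 1.94 Å, the card's estimate is 1.93 Å, the calculated length 1.93 Å. As judged by how far its bonds have changed, the saddle point is early.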